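`[CH2:5]=[CH:2][CH:6]=[CH2:4].C[N:1]=[O:3]>>C[N:1]1[CH2:5][CH:2]=[CH:6][CH2:4][O:3]1`

`Br/[CH:5]=[CH:2]/[CH:6]=[CH2:4].C[N:1]=[O:3]>>C[N:1]1[C@H:5](Br)[CH:2]=[CH:6][CH2:4][O:3]1`

One class holds both reactions shown: taken from left to right as drawn, either one is a hetero-Diels-Alder reaction of a diene with a heterodienophile.

One swap between the two: where the hydrogen member has a hydrogen on C5, the bromo member has a bromine. Left-hand side, both members: a diene, the chain C5, C2, C6, C4 with double bonds C5-C2 and C6-C4, plus a separate partner with N1 double-bonded to O3 and a methyl group on N1. Right-hand side, both members: one molecule, a six-membered ring running N1, C5, C2, C6, C4, O3. New on the right: C5-N1 forms, C4-O3 forms, and C2-C6 rises to a double bond. Gone: the double bonds C5-C2, C6-C4 and N1-O3, each of which drops to a single bond. Where the bromine sits: on C5 on both sides, so directly on an atom whose bonds change, and on the right-hand side that atom is the ring carbon bonded to N1.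

The level B3LYP-D3(BJ)/def2-SVP and electronic energy are common to the four reaction energies; reactants and products keep their gas-phase structures, and the solvent model is applied to these in a single-point calculation; reaction energies are ranked with their signs, the more negative being the lower, and not ranked at 1.0 kcal/mol or less apart; a reaction energy is, for both members, the difference between the separate, relaxed molecules of the two sides, left-hand side subtracted from right-hand side. In the gas phase the hydrogen member shows a reaction energy of -36.1 kcal/mol, the bromo member one of -43.6 kcal/mol; the difference comes to 7.5 kcal/mol, and the lower value belongs to the bromo member. In a conductor-like polarizable continuum model of toluene, -35.3 kcal/mol is computed as the reaction energy of the hydrogen member, -43.8 kcal/mol as that of the bromo member, so that the bromo member lies 8.5 kcal/mol lower. The bromo member's reaction energy less the hydrogen member's equals the energy of an exchange on paper, in which the bromo member's reaction runs forwards and the hydrogen member's backwards. The step from the gas phase to the conductor-like model of toluene changes the reaction energy of the hydrogen member by +0.8 kcal/mol and that of the bromo member by -0.2 kcal/mol; the difference between the two changes by 1.0 kcal/mol, from -7.5 kcal/mol to -8.5 kcal/mol. In this class, where 479 pairs of 470 reactions are counted, signs aside, the median is 1.1 kcal/mol for a reaction energy's shift and 0.3 kcal/mol for a difference's change, and 0.7 kcal/mol bounds the change in eight pairs out of ten; of 337 pairs with a lower member in the gas phase, that member is still the lower in the conductor-like model of toluene in 324, the other one in none, and the call is too close in 13; this pair is part of that count. In the case of one more pair from this class, the difference in the conductor-like model of toluene can be put equal to the one in the gas phase, a rule that is off by 0.7 kcal/mol or less eight times out of ten; the ranking is kept in 324 of 337 ranked pairs; the 0.3 kcal/mol of a difference compares with 1.1 kcal/mol for a reaction energy on its own: at least double; the accuracy of the continuum model is not what these counts test. This pair: a change of 1.0 kcal/mol in the difference, outside the 0.7 kcal/mol that covers eight pairs in ten; and the bromo member keeps the lower reaction energy from the gas phase to the conductor-like model of toluene.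

How often such an estimate holds was counted on some computed cases of the class; for further cases it may hold less often.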